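At the reactant end of the path stand two molecules, and the labelled drawing holds both of them along with what they become: `O=C(C(F)(F)F)[c:8]1nc[cH:7][n:4][n:9]1.COC(=O)CC[C:2]#[CH:6]>>COC(=O)CC[c:2]1[cH:7]cn[c:8](C(=O)C(F)(F)F)[cH:6]1.[N:4]#[N:9]`. The first molecule is a six-membered ring with three nitrogen atoms and a trifluoroacetyl group. In it, C8 carries that group and is bonded to N9, C7 carries a hydrogen and is bonded to N4, and N4 and N9 are neighbours. The second molecule is a terminal alkyne: C2 and C6 share the triple bond, C6 carries the hydrogen, and C2 carries a chain that ends in a methyl ester group.

Across the arrow, two bonds form, C8-C6 and C7-C2, and two break, C8-N9 and N4-C7. N4 and N9 leave as dinitrogen. The ring on the right is again six-membered, now with one nitrogen atom, and it carries both the trifluoroacetyl group and the ester chain. The step drawn here, read from left to right, is a Diels-Alder reaction of a triazine or pyridazine with an alkyne in which dinitrogen leaves in the same kinetic step. From the saddle point the path followed at this level leads down to the aromatic ring and dinitrogen and passes the bicyclic adduct's geometry without stopping at a minimum.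

The atom pairs to follow are the four just named. Unless the sentence names something else, read every energy as electronic energy at B3LYP-D3(BJ)/def2-SVP in the gas phase and every barrier as measured from the complex of the two partners. Charges are IAO charges and bond orders are Wiberg bond orders in the IAO basis. Looking at C8 and C6, at C7 and C2, and at the two ring bonds C8-N9 and N4-C7, the calculation finds that the point at 2% of the stretch of the path in which the bonds change has an electronic energy at B3LYP-D3(BJ)/def2-SVP in the gas phase of 20.3 kcal/mol above the complex of the two partners, with 2.47 Å for C8-C6 (bond order 0.09), 2.50 Å for C7-C2 (0.10), 1.35 Å for C8-N9 (1.34), 1.34 Å for N4-C7 (1.42).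

Where does the transition state lie? The transition state lies at 17% of the stretch of the path in which the bonds change. The calculation puts the climb to this saddle point at a 28.2 kcal/mol barrier at B3LYP-D3(BJ)/def2-SVP in the gas phase, in electronic energy, above the complex of the two partners. Beside it stands a 29.4 kcal/mol barrier at ωB97M-V/def2-TZVP//B3LYP-D3(BJ)/def2-SVP in the gas phase, in electronic energy, above the complex of the two partners.

How far have the four bonds moved at that saddle point? At the transition state the four forming and breaking bonds stand, on average, at 20% of their change in bond order; under 40% counts as early and over 60% as late, so it is early; the per cent of the stretch measures something else, the place on the way.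

Do C8-C6 and C7-C2 change together or one after the other? Along the path C7-C2 and C8-C6 change together, and C7-C2 and C8-C6 are about equally far along at the transition state.

And how do the new bonds stand against the two ring bonds that break? Along the path C8-N9 lags behind C8-C6, and along the path N4-C7 lags behind C7-C2. On the side of the new ring, C8-C6 has made half of its change by 31% of the stretch of the path in which the bonds change, and C7-C2 has made half of its change by 30% of that stretch. On the side of the leaving nitrogen atoms, C8-N9 has made half of its change by 68% of that stretch, and N4-C7 has made half of its change by 69% of that stretch. The path runs in two stages through a single transition state, with no minimum between them.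

Now the atoms to look at are N9 and N4, whose links to C8 and C7 are the two bonds that break. In the calculation, the point at 75% of the stretch of the path in which the bonds change has an electronic energy at B3LYP-D3(BJ)/def2-SVP in the gas phase of 21.7 kcal/mol below the complex of the two partners, with 1.47 Å for C8-C6 (bond order 1.11), 1.47 Å for C7-C2 (1.10), 1.82 Å for C8-N9 (0.54), 1.76 Å for N4-C7 (0.60).

At 75% of that stretch the path is not yet at its end: the energy there lies 76.0 kcal/mol above the minimum at the product end of the path. For the whole step, the calculation gives a reaction energy of -97.7 kcal/mol at B3LYP-D3(BJ)/def2-SVP in the gas phase, in electronic energy, between the minima at the two ends of the path.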